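Here is the step on our board, and we read it from the far end of the organic partner: `CC(C)[C@H]1Cc2c(c([C:8](C)=[O:2])cc3oc4ccccc4c23)O1.[FeH2:9]<-1<-2(<-[P:1](CC[NH:6]2CC[P:7]1(C)C)(C)C)<-[C-]#[O+]>>CC(C)[C@H]1Cc2c(c([C@@H:8](C)[O-:2])cc3oc4ccccc4c23)O1.[FeH+:9]<-1<-2(<-[P:1](C)(CC[NH:6]2CC[P:7]1(C)C)C)<-[C-]#[O+]`

Walking in from the isopropyl group on the five-membered oxygen ring, we cross the fused aromatic rings to the acetyl group, where C8 carries O2 and a methyl group, and then we pass to the iron partner, where N6 carries H6 and Fe9 carries the hydrides H9a and H9b. At the start the two molecules lie together as one complex. In the starting complex Fe9 holds carbon monoxide and an amine pincer with two dimethylphosphino arms, and arrows in the drawing mark ligands that give both electrons of the bond. What happens here is the shift of a hydride from a pincer complex of iron to a carbonyl group, as far as the ion pair. As the drawing has it, C8-H9b forms, and Fe9-H9b breaks. Both geometries and energies were computed with OrbMol v2, which is a neural network potential. All three points were computed with paired spins, as a singlet.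

The forecaster saw the structures, the type of step, the method and a remark on the start, but no number. The forecaster took H9b to be an unusually labile hydride, with H9a competing for the same iron, and saw the electron-rich phosphine arms making it still readier to leave while the single carbon monoxide only partly offset them. The forecaster counted on H6 holding the growing negative charge on O2, with no full transfer of that proton. The forecaster judged the ketone a poor acceptor, its aryl ring rich in electrons from the ring oxygen beside the acyl group, and reasoned that the neighbouring ether and the methyl group added some crowding at C8; it expected that to push the barrier up, though the strong hydride and the hold from H6 kept it moderate. It reasoned that separating charge in the gas phase was costly, yet that the pair stayed tightly bound, and it judged that the new C8-H9b bond roughly repaid the lost carbonyl pi bond, leaving the step mildly uphill with no metal-oxygen bond. From a mildly uphill step the forecaster expected a somewhat late saddle point, with Fe9-H9b well stretched and C8-H9b already formed in good part.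

Now we put the forecast beside the calculation and read the energies. OrbMol v2 was fitted to ωB97M-V/def2-TZVPD; a small network taught at this level on like steps corrected the electronic energies. Zero-point energy is missing from the electronic energies, while a hydrogen moves in this step. The measure is gas-phase electronic energy, from the starting form. We face a climb of 9.3 kcal/mol to the saddle point. The start is one located arrangement of the partners, in one conformer, which need not be the lowest. The end lies 4.0 kcal/mol above the start, which leaves a return barrier of 5.3 kcal/mol. The forecast of 14.0 kcal/mol for the barrier ended up 4.7 kcal/mol too high, and the guess of 4.0 kcal/mol for the end minus the start met the computed value.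

Around the moving hydrogen H9b we write the lengths first. C8-H9b is 1.64 Å at the saddle, and at the transition state Fe9-H9b measures 1.66 Å. The guess for C8-H9b in the transition state, 1.60 Å, came out 0.04 Å too short, and the guess for Fe9-H9b in the transition state, 1.68 Å, came out 0.02 Å too long. Next we mark the acceptor side, going from N6 to O2. At the transition state O2···H6 measures 1.72 Å, and N6-H6 is 1.04 Å at the saddle point. O2-C8 is 1.25 Å at the transition state. Last we mark the remaining ligands on the iron. Fe9-H9a stands at 1.54 Å at the saddle, and Fe9-N6 is 2.06 Å in the transition state. At the transition state Fe9-P1 reads 2.19 Å, and Fe9-P7 comes to 2.17 Å at the saddle point. No bond lengths are given for the start and the end, as too few were checked. The step ends at an ion pair, in which O2 is held by H6 on N6, and it is not drawn, but at the end H9b is still held by Fe9 as well.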